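The starting material is an open chain built on a carbon-carbon double bond, with a hydroxyl group, two amino groups and a primary amide on its two carbons. The whole change, with the labels, is `N/[C:9](O)=[C:8](\N)[C:5](=[O:1])[NH2:2]>>N[C:9](O)([C:8](N)=[C:5]=[O:1])[NH2:2]`. C9 carries the hydroxyl group and an amino group; C8 carries an amino group and the primary amide. As drawn, the amide nitrogen leaves the carbonyl carbon and lands on the hydroxyl-bearing carbon: C9-N2 forms and C5-N2 breaks. That leaves C9 with four single bonds and turns C8, C5 and O1 into a ketene unit. N2, C5, C8 and C9 make up the four-membered ring at the transition state, and O1 hangs outside it.

In the order reactant end of the path, transition state, product end, the bonds that change have these Wiberg orders (IAO basis, at B3LYP-D3(BJ)/def2-SVP): C9-N2 0.01, 0.51, 0.98; C5-N2 0.99, 0.78, 0.04; C9-C8 1.38, 1.01, 0.93; C5-C8 1.16, 1.37, 1.63; C5-O1 1.69, 1.66, 2.04.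

C9-N2 and C5-N2 share the migrating nitrogen N2, which sits between C9 and C5. With the amide nitrogen on its way across, the synchronicity at the transition state is 0.59: it is counted only over the bonds that form or break (C9-N2 and C5-N2), not over those that only change their order, and 1 would mean that all of them have gone through the same share of their change in bond order. How does the amino group on N2 move at the top of the path? In the calculation, the transition state has a single imaginary frequency of 358i cm-1; of the stretching of the two forming and breaking bonds in that mode C9-N2 makes up the largest share, 93%. C9, the carbon end of that bond, is the alkene carbon bearing the hydroxyl group.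

The IAO charges on the labelled atoms, at B3LYP-D3(BJ)/def2-SVP, in e, each at the reactant end of the path, at the transition state and at the product end: C9 0.37, 0.43, 0.42; C8 -0.15, -0.21, -0.13; C5 0.39, 0.34, 0.40; N2 -0.54, -0.43, -0.57; O1 -0.49, -0.51, -0.28.

N2 is the nitrogen of the primary amide in the reactant and one of the two amino nitrogens on C9 in the product. It is an end of both C9-N2 and C5-N2. On this nitrogen, N2 is more positive at the transition state than at either end of the path: by 0.11 e than at the reactant end, by 0.14 e than at the product end.

What remains is the price of moving the amino group across the four-membered ring from C5 to C9. The computed path has a barrier of 48.4 kcal/mol in electronic energy above the minimum at the reactant end of the path at ωB97M-V/def2-TZVP//B3LYP-D3(BJ)/def2-SVP in the gas phase.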